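Exam question: follow the step `COC(=O)[N-:8][N+:4](C)=[CH2:3].C[C:2]#[C:1]c1ncco1>>COC(=O)[N:8]1[N:4](C)[CH2:3][C:1](c2ncco2)=[C:2]1C` along its path from the reactant end to the product end.

Answer. Take the reactant on the left, which holds two neighbouring nitrogens. N8 carries a formal negative charge and the methoxycarbonyl group. Its neighbour N4 carries a formal positive charge and a methyl group, and a double bond joins it to C3, a methylene end. The other reactant is an alkyne, with a triple bond between C1 and C2. C2 bears a methyl group. C1 bears a five-membered ring with one nitrogen and one oxygen, attached through the ring carbon that stands between these two atoms.

Comparing the two sides of the drawing gives the bonds that change. C3-C1 forms, joining the methylene end to the alkyne carbon that bears the ring. N8-C2 forms, joining the nitrogen with the methoxycarbonyl group to the alkyne carbon that bears the methyl group. C3-N4 drops to a single bond. C1-C2 is drawn triple on the left and double on the right. The product as drawn holds a new five-membered ring of two nitrogens and three carbons, and it carries no formal charges. N4 keeps its methyl group and N8 its methoxycarbonyl group, while C3 is a ring methylene between N4 and C1. The methyl group on C2 and the ring on C1 stay in place, and C1 and C2 are the two ends of the new ring's double bond.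

As drawn, from left to right, this step is a 1,3-dipolar cycloaddition of an azomethine imine to an alkyne.

For all that comes next, the level is B3LYP-D3(BJ)/def2-SVP in the gas phase, the energies are given in electronic energy and a barrier is counted from the complex of the two partners, unless something else is named. Bond orders are Wiberg bond orders in the IAO basis.

The pairs to watch are C3 with C1 and N8 with C2. 2% of the way along the stretch of the path in which the bonds change, the electronic energy at B3LYP-D3(BJ)/def2-SVP in the gas phase lies 6.3 kcal/mol above the complex of the two partners; C3-C1 measures 2.73 Å (bond order 0.06), N8-C2 measures 2.66 Å (0.06).

Where does the transition state lie? The transition state lies at 37% of the stretch of the path in which the bonds change.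

How high is the climb to it? The climb comes out as a 10.5 kcal/mol barrier above the complex of the two partners, in electronic energy at B3LYP-D3(BJ)/def2-SVP in the gas phase. Beside it stands a 13.2 kcal/mol barrier above the complex of the two partners, in electronic energy at ωB97M-V/def2-TZVP//B3LYP-D3(BJ)/def2-SVP in the gas phase.

Is this transition state early or late? Early or late is judged here by the bond orders: on average the two forming bonds have come 24% of their way at the transition state (early under 40%, late over 60%), which makes it early; the place on the way, in per cent of the stretch, is a second measure. The path has a single stage.

Now return to C3 with C1 and N8 with C2. 75% of the way along the stretch of the path in which the bonds change, the electronic energy at B3LYP-D3(BJ)/def2-SVP in the gas phase lies 11.4 kcal/mol below the complex of the two partners; C3-C1 measures 1.64 Å (bond order 0.87), N8-C2 measures 1.91 Å (0.69). From the point at 75% of that stretch the energy has 46.9 kcal/mol yet to fall to the minimum at the product end of the path. The calculation gives a reaction energy of -58.3 kcal/mol between the minima at the two ends of the path, in electronic energy at B3LYP-D3(BJ)/def2-SVP in the gas phase.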